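`C[O:9][C@@H:1](N)/[C:4](C)=[CH:6]\C`

The forecaster thought first of an oxygen bridging two carbon ends. It reasoned that nothing is added or lost in this step, and it concluded that O9 would have to sit between the two termini of the three-carbon unit at the transition state.

What do the drawn structures say? The reactant is `C[O:9][C@@H:1](N)/[C:4](C)=[CH:6]\C` and the product is `C[O:9][C@@H:6](C)/[C:4](C)=[CH:1]/N`. In the reactant the methoxy oxygen O9 is bonded to C1, which also bears the amino group. In the product O9 is bonded to C6, which bears a methyl group. C1-O9 breaks and C6-O9 forms. C6-C4 drops to a single bond, and C4-C1 rises to a double bond. The reacting atoms C1, C4, C6 and O9 make a ring of four atoms at the transition state.

What kind of transition state did the forecaster picture? The forecaster pictured an oxygen with a negative share of charge poised over a three-carbon fragment with a spread positive charge. It thought that a closed-shell shift of this kind would be unfavourable.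

Where should the transition state lie? The forecaster argued that both termini would be stabilised, and it reasoned that the same oxygen is involved in the bond lost and the bond made. It therefore expected a roughly symmetric bridge, a central transition state. Both carbon-oxygen distances were expected to be long and alike, with the forming one guessed somewhat longer than the breaking one.

How high should the barrier be? The forecaster reasoned that the amino group on C1 would feed its lone pair into the emptying orbital there, and it thought that this would ease the cost of separating charge. The methyl groups on C4 and C6 were expected to help spread the positive charge, probably mistakenly for the one on C4, since the middle carbon of an allyl cation carries little of that charge. The forecaster judged that charge separation without a surrounding medium would remain costly all the same.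

What does the saddle point look like in the calculation? Its geometry shows 2.40 Å for C1-O9 and 2.34 Å for C6-O9 at the transition state. The guess that the forming bond would be the longer of the two does not hold. For what comes next, the bond orders are of Wiberg's kind, in the IAO basis and the charges are IAO charges, at B3LYP-D3(BJ)/def2-SVP on the data set's geometries. The oxygen keeps a C1-O9 bond order of 0.24 at the transition state and has a C6-O9 bond order of 0.27. The carbon frame shows a C4-C1 bond order of 1.30 and a C6-C4 bond order of 1.52. On the charges, the calculation gives O9 with a charge of -0.65 e, beside C1 with a charge of 0.10 e and C6 with a charge of 0.01 e.

How far has each carbon-oxygen bond changed? In shares of the change, C1-O9 has made 75% of its change in bond order, and C6-O9 has made 27% of its change in bond order. On their average: the two forming and breaking bonds have made 51% of their change in bond order on average.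

What are the energies? For all of them, the level is B3LYP-D3/TZVP in the gas phase and the energies are given in electronic energy, unless something else is named; a barrier is counted from the reactant as the data set optimised it on its own. Bond orders and charges are ours, at B3LYP-D3(BJ)/def2-SVP on the geometries of the RGD1 data set; the energies are that set's own, at B3LYP-D3/TZVP; the set assigned the saddle point to this reaction with a trained classifier, and it reports no path followed from it at a DFT level. The data set lists this step in the opposite direction: the side told here as the reactant is the one that it lists as the product, and the barrier told here is counted from the data set's own energies of the saddle point and of that side. The calculation gives a 45.7 kcal/mol barrier in electronic energy at B3LYP-D3/TZVP in the gas phase (above the reactant as the data set optimised it on its own). Between the two sides it gives a reaction energy of -4.2 kcal/mol in electronic energy at B3LYP-D3/TZVP in the gas phase (between the molecules of the two sides, each as the data set optimised it on its own). For the way back it gives a reverse barrier in electronic energy at B3LYP-D3/TZVP in the gas phase (above the product as the data set optimised it on its own) that comes to 49.9 kcal/mol.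

What became of the forecast, item by item? On the position of the transition state: the blind forecast that the transition state would be central holds: the transition state is central. On the breaking bond: the blind forecast of 2.05 Å for C1-O9 at the transition state is 0.35 Å shorter than the calculated value. On the forming bond: the forecast of 2.12 Å for C6-O9 is 0.22 Å shorter than the calculated value. On the barrier: the blind forecast of 32.0 kcal/mol for the barrier in electronic energy at B3LYP-D3/TZVP in the gas phase (above the reactant as the data set optimised it on its own) lies 13.7 kcal/mol under the calculated value.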